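`COC(OC)[C:1](C(OC)OC)=[O+:5][O-:4]`

The carbon C1 carries two dimethoxymethyl groups, each a carbon with two methoxy groups on it, and a double bond to O5. O5 bears the positive formal charge and is joined to O4, which bears the negative one. The reacting atoms hold no other substituents.

The reaction as drawn runs `COC(OC)[C:1](C(OC)OC)=[O+:5][O-:4]>>COC(OC)[C:1]1(C(OC)OC)[O:5][O:4]1`. The step drawn here, read from left to right, is a closure of a carbonyl oxide to a dioxirane. C1-O4 forms, and C1-O5 drops to a single bond. The product has a three-membered ring made of one carbon and two oxygens.

The saddle point and the minima on both sides were optimised at B3LYP-D3(BJ)/def2-SVP, and every other level here is a single point on those geometries. How high is the barrier of this step, and what does each level give for it? Energies are given in electronic energy at B3LYP-D3(BJ)/def2-SVP in the gas phase, unless something else is named, and a barrier is counted from the reactant at its lowest located minimum. The step meets a barrier of 23.1 kcal/mol in electronic energy above the reactant at its lowest located minimum at B3LYP-D3(BJ)/def2-SVP in the gas phase. A single point on the saddle point and the reactant yields a barrier of 23.5 kcal/mol in electronic energy above the reactant at its lowest located minimum at B3LYP/6-31G(d)//B3LYP-D3(BJ)/def2-SVP in the gas phase. Next in the row stands a barrier of 24.6 kcal/mol in electronic energy above the reactant at its lowest located minimum at PBE0-D3(BJ)/def2-SVP//B3LYP-D3(BJ)/def2-SVP in the gas phase. The row continues with a barrier of 24.4 kcal/mol in electronic energy above the reactant at its lowest located minimum at ωB97X-D/def2-SVP//B3LYP-D3(BJ)/def2-SVP in the gas phase. Keeping that functional and changing the basis set brings a barrier of 25.2 kcal/mol in electronic energy above the reactant at its lowest located minimum at ωB97X-D/def2-TZVP//B3LYP-D3(BJ)/def2-SVP in the gas phase. The last level in the row returns a barrier of 23.9 kcal/mol in electronic energy above the reactant at its lowest located minimum at M06-2X/def2-TZVP//B3LYP-D3(BJ)/def2-SVP in the gas phase.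

What about the other end of the step, where the ring is closed? The geometry's own level assigns it a reaction energy of -24.0 kcal/mol in electronic energy between the separate, relaxed molecules of the two sides at B3LYP-D3(BJ)/def2-SVP in the gas phase. The single points on the two minima give a reaction energy of -24.5 kcal/mol in electronic energy between the separate, relaxed molecules of the two sides at B3LYP/6-31G(d)//B3LYP-D3(BJ)/def2-SVP in the gas phase and a reaction energy of -27.7 kcal/mol in electronic energy between the separate, relaxed molecules of the two sides at PBE0-D3(BJ)/def2-SVP//B3LYP-D3(BJ)/def2-SVP in the gas phase. Next stand a reaction energy of -28.6 kcal/mol in electronic energy between the separate, relaxed molecules of the two sides at ωB97X-D/def2-SVP//B3LYP-D3(BJ)/def2-SVP in the gas phase and a reaction energy of -26.4 kcal/mol in electronic energy between the separate, relaxed molecules of the two sides at ωB97X-D/def2-TZVP//B3LYP-D3(BJ)/def2-SVP in the gas phase. Last comes a reaction energy of -31.0 kcal/mol in electronic energy between the separate, relaxed molecules of the two sides at M06-2X/def2-TZVP//B3LYP-D3(BJ)/def2-SVP in the gas phase.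

One question remains. Each barrier from a single point can now be set against the barrier at the geometry's own level, so how large is each shift, and in which direction does it run? For the first of them, in electronic energy in the gas phase, the change from B3LYP-D3(BJ)/def2-SVP to B3LYP/6-31G(d)//B3LYP-D3(BJ)/def2-SVP moves the barrier, counted from the reactant at its lowest located minimum, by 0.4 kcal/mol, which counts as about the same. Turning to the next name in the row, in electronic energy in the gas phase, the change from B3LYP-D3(BJ)/def2-SVP to PBE0-D3(BJ)/def2-SVP//B3LYP-D3(BJ)/def2-SVP raises the barrier, counted from the reactant at its lowest located minimum, by 1.5 kcal/mol. The row goes on: in electronic energy in the gas phase, the change from B3LYP-D3(BJ)/def2-SVP to ωB97X-D/def2-SVP//B3LYP-D3(BJ)/def2-SVP raises the barrier, counted from the reactant at its lowest located minimum, by 1.3 kcal/mol. With the other basis set, in electronic energy in the gas phase, the change from B3LYP-D3(BJ)/def2-SVP to ωB97X-D/def2-TZVP//B3LYP-D3(BJ)/def2-SVP raises the barrier, counted from the reactant at its lowest located minimum, by 2.1 kcal/mol. For the last level, in electronic energy in the gas phase, the change from B3LYP-D3(BJ)/def2-SVP to M06-2X/def2-TZVP//B3LYP-D3(BJ)/def2-SVP moves the barrier, counted from the reactant at its lowest located minimum, by 0.8 kcal/mol, which counts as about the same.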